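Take the reaction as drawn and ask what is actually there: `COC(=O)[C@@H]1CCCN1C(=O)[C:4](NC(=O)c1csc(-c2cccnc2)n1)=[CH2:8].C[CH:5]C>>COC(=O)[C@@H]1CCCN1C(=O)[C:4](NC(=O)c1csc(-c2cccnc2)n1)[CH2:8][CH:5](C)C`. C8 is a bare methylene end, with two hydrogens on it and bonded to no other heavy atom than C4. C4 carries two groups. One is the nitrogen of an amide whose carbonyl is attached to a thiazole ring, and that ring bears a pyridine ring. The other is a carbonyl group, itself part of a second amide. The nitrogen of that amide belongs to a five-membered ring that also carries the methyl ester. C5 is the radical carbon of the isopropyl radical, with two methyl groups on it.

In kind, the step is an attack of a carbon radical at the methylene carbon of an alkene that bears a carbonyl group.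

What has to change? C8-C5 forms as the one new bond, and no bond breaks. C8-C4 falls to a single bond, and the product as drawn carries its radical centre at C4. Two things cannot be read from the drawing. How close are C8 and C5 at the transition state, and how much has C8-C4 stretched there? The transition state shows a C8-C5 distance of 2.36 Å at the saddle point, beside a C8-C4 distance of 1.35 Å at the saddle. Those figures mean little alone, so what are the reference values? On either side of it stand a C8-C4 distance of 1.33 Å in the path's first minimum and a C8-C4 distance of 1.49 Å in the path's last minimum. The new bond measures a C8-C5 distance of 1.54 Å at the path's end.

Now the energies, and first what they are. For all that comes next, the measure is gas-phase free energy (low modes after Grimme, at 298 K and 1 atm), from the partners' complex. A neural network potential named OrbMol v2 gave both geometries and energies. What must the partners pay to reach the transition state? The calculation assigns the step a barrier that comes to 5.8 kcal/mol. And where does the step finish? It closes with a reaction energy of -27.7 kcal/mol between the two end minima. Only one starting arrangement and conformer of the partners was followed. The potential aims to copy ωB97M-V in def2-TZVPD.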